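Start with what sits on the reacting atoms. The first partner, `[CH:8]#[N+:6][CH2-:1]`, is a chain of three heavy atoms: a methylene end C1 that carries the formal negative charge, a central N6 that carries the formal positive charge, and a terminal C8 with one hydrogen, drawn with a triple bond to N6. The second partner, `COB(OC)/[CH:4]=[CH:9]/C`, is a trans alkene. C4 bears the boron atom with its two methoxy groups, and C9 bears a methyl group. Each alkene carbon also has one hydrogen.

The product `COB(OC)[C@@H:4]1[CH2:1][N:6]=[CH:8][C@H:9]1C` is a five-membered ring. Reading its labels tells which end has met which. C8 is now joined to the methyl-bearing C9, so C8-C9 forms. C1 is now joined to the boron-bearing C4, so C1-C4 forms. The alkene bond C9-C4 drops to a single bond in the drawing, and the triple bond from N6 to C8 is drawn as a double bond in the ring. The boron group and the methyl group end up on neighbouring ring carbons, both of which are now stereocentres.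

That leaves the things a drawing cannot tell. How long are the two new contacts at the start of the stretch in which the bonds change? Where on the path does the transition state lie, and how high is it? At which points do the two new bonds reach the middle of their change?

Two conventions are needed to follow the path. In what follows, by bond order is meant the Wiberg bond order in the IAO basis. Also, energies are given in electronic energy at B3LYP-D3(BJ)/def2-SVP in the gas phase, unless something else is named, and a barrier is counted from the complex of the two partners.

Look at the reactant end, at the two carbon-carbon contacts between the partners: at 2% of the stretch of the path in which the bonds change the electronic energy at B3LYP-D3(BJ)/def2-SVP in the gas phase is 3.1 kcal/mol above the complex of the two partners, with C8-C9 at 2.68 Å (bond order 0.08), C1-C4 at 2.91 Å (0.04).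

The next thing to look for is the top of the climb. In the calculation, the transition state comes at 27% of the stretch of the path in which the bonds change. The optimised path has a barrier in electronic energy above the complex of the two partners at B3LYP-D3(BJ)/def2-SVP in the gas phase that comes to 6.2 kcal/mol. A single-point energy on the same geometries yields a barrier in electronic energy above the complex of the two partners at ωB97M-V/def2-TZVP//B3LYP-D3(BJ)/def2-SVP in the gas phase that comes to 7.7 kcal/mol. As for its position, judged by how far the bond changes have come, the transition state is early. On the shape of the profile, the path has a single stage.

Past the top, the thing to watch is each new bond on its own. For the bond at the methyl-bearing carbon, C8-C9 reaches half of its change at 42% of the stretch of the path in which the bonds change. For the bond at the boron-bearing carbon, C1-C4 reaches half of its change at 55% of that stretch.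

A point that lies between those two marks gives both contacts and the energy side by side: at 49% of the stretch of the path in which the bonds change the electronic energy at B3LYP-D3(BJ)/def2-SVP in the gas phase is 0.7 kcal/mol below the complex of the two partners, with C8-C9 at 1.99 Å (bond order 0.60), C1-C4 at 2.47 Å (0.41).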